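`C[c:2]1[n:4][n:5][cH:3][n:6][n:1]1.c1csc([C:7]#[CH:10])c1`

The bonds C2-C10 and C3-C7 have to be made, and none has to be broken, in the step `C[c:2]1[n:4][n:5][cH:3][n:6][n:1]1.c1csc([C:7]#[CH:10])c1>>C[C@:2]12[N:4]=[N:5][C@H:3]([N:6]=[N:1]1)[C:7](c1cccs1)=[CH:10]2`.

The step drawn here, read from left to right, is a Diels-Alder reaction of an azine with an alkyne.

What are the two molecules on the left? One is a tetrazine, a six-membered ring of four nitrogens and two carbons. Its ring runs C2, N4, N5, C3, N6, N1 and closes back on C2. The other is an ethynylthiophene, whose alkyne runs from C7 to the terminal carbon C10.

What sits at the reacting atoms? C2 carries a methyl group and C3 a hydrogen. C7 carries the thienyl group and C10 a hydrogen. The methyl group stands at one end of C2-C10, the thienyl group at one end of C3-C7.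

What is the molecule on the right? It is one bicyclic molecule, in which three bridges of two atoms each join two bridgehead carbons. C2 and C3 are those bridgeheads.

Which bonds of the old skeleton change as drawn? N1-N6 and N4-N5 each rise to a double bond, while C2-N1, C2-N4, N6-C3 and N5-C3 each drop to a single bond. C10-C7, drawn triple on the left, is drawn double on the right.

One set of geometries, optimised at B3LYP-D3(BJ)/def2-SVP, serves both levels; electronic energies in the gas phase are used throughout; each reaction energy is taken between the separate, relaxed molecules of the two sides.

This step's reaction energy reads -31.6 kcal/mol at B3LYP/def2-SVP and -40.4 kcal/mol at B3LYP-D3(BJ)/def2-SVP, a shift of -8.8 kcal/mol.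

Within the class, over 182 counted steps, shifts run from -11.0 kcal/mol to -6.9 kcal/mol in eight cases of ten, with a median of -8.8 kcal/mol; this step is among those counted and lies inside that span.

Given a further step of the class, the reaction energy at B3LYP-D3(BJ)/def2-SVP is estimated as the one at B3LYP/def2-SVP less 8.8 kcal/mol, give or take 2.2 kcal/mol, as far as that span reaches from the median; the margin tells how well the one level can stand in for the other in this class, not how accurate either is.

On this step -31.6 kcal/mol less 8.8 kcal/mol gives -40.4 kcal/mol, which is the value computed at B3LYP-D3(BJ)/def2-SVP to the tenth; taken over unchanged, the value at B3LYP/def2-SVP would lie 8.8 kcal/mol from the one at B3LYP-D3(BJ)/def2-SVP.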